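How high is the barrier when this molecule gives off carbon monoxide, and how much does that number differ from one level of theory to another?

Let's start with the drawing: `C[C:6](=O)[C:9](=[O:3])[C:8](N)=O>>[O+:3]#[C-:9].C[C:6](=O)[C:8](N)=O`. Three carbons stand in a row, each carrying a doubly bonded oxygen. C6 bears the methyl group, C8 bears the nitrogen of the amide group, and C9 sits between them with O3 as its only other partner. That central carbon is the one that leaves. C9-C6 and C9-C8 break, C8-C6 forms, and C9-O3, drawn double on the left, is drawn triple in the small product on the right. So two bonds break and one forms. At the saddle point, three of the four labelled atoms form a ring, and a bond that changes lies outside it.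

The saddle point and the minima on both sides were optimised at B3LYP-D3(BJ)/def2-SVP. The other levels are single points on those same geometries. Two questions are open now. What does going to B3LYP/def2-SVP or to ωB97M-V/def2-TZVP do to the barrier? And how high is the barrier at each level?

What follows is electronic energy at B3LYP-D3(BJ)/def2-SVP in the gas phase wherever nothing else is named, with each barrier counted from the minimum at the reactant end of the path. Begin with the dispersion term. At B3LYP-D3(BJ)/def2-SVP, in electronic energy, the D3(BJ) dispersion term moves the barrier, counted from the minimum at the reactant end of the path, by 1.0 kcal/mol, which counts as about the same. The next move changes the functional and the basis set at once: in electronic energy in the gas phase, the change from B3LYP-D3(BJ)/def2-SVP to ωB97M-V/def2-TZVP//B3LYP-D3(BJ)/def2-SVP raises the barrier, counted from the minimum at the reactant end of the path, by 1.1 kcal/mol.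

Now for the barriers themselves, in the same order of levels. Keeping the structures of the saddle point and of the minima on both sides as B3LYP-D3(BJ)/def2-SVP gave them, the barrier in electronic energy above the minimum at the reactant end of the path in the gas phase is 47.1 kcal/mol at B3LYP-D3(BJ)/def2-SVP, 48.1 kcal/mol at B3LYP/def2-SVP and 48.2 kcal/mol at ωB97M-V/def2-TZVP.

What about the two ends of the path, the reactant minimum and the product minimum? The calculation arrives at a -0.7 kcal/mol reaction energy in electronic energy between the minima at the two ends of the path at B3LYP-D3(BJ)/def2-SVP in the gas phase. Beside that figure stands a -1.8 kcal/mol reaction energy in electronic energy between the minima at the two ends of the path at B3LYP/def2-SVP//B3LYP-D3(BJ)/def2-SVP in the gas phase. The third entry is a -7.6 kcal/mol reaction energy in electronic energy between the minima at the two ends of the path at ωB97M-V/def2-TZVP//B3LYP-D3(BJ)/def2-SVP in the gas phase.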